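`CO[B:5](OC)[CH2:7][C:3]#[CH:9].[CH2:2]=[O:6]`

What are the molecules on the two sides of this step, and which bonds are new and which are gone? Two methoxy groups sit on the boron B5 of `[CH:9]#[C:3][CH2:7][B:5](OC)OC`, and next to B5 stands the methylene carbon C7, which carries the triple bond between C3 and C9. The terminal carbon C9 bears one hydrogen. The partner `[CH2:2]=[O:6]` is formaldehyde, whose carbon C2 bears two hydrogens and is double-bonded to the oxygen O6. The reaction as drawn is `CO[B:5](OC)[CH2:7][C:3]#[CH:9].[CH2:2]=[O:6]>>CO[B:5](OC)[O:6][CH2:2][CH:9]=[C:3]=[CH2:7]`. As drawn, from left to right, this step is a propargylboration of an aldehyde, in which the far end of the triple bond takes the carbonyl carbon over a ring of six. The two separate molecules of the left side give one molecule on the right, `[CH2:7]=[C:3]=[CH:9][CH2:2][O:6][B:5](OC)OC`, a borate ester that carries an allene made up of C7, C3 and C9. Two bonds are new on the product side: C9-C2, between the terminal alkyne carbon and the formaldehyde carbon, and B5-O6, between the boron and the carbonyl oxygen. One bond is gone: C7-B5 breaks, and C7 ends as a terminal methylene. C9-C3 drops to a double bond, C3-C7 rises to a double bond, and O6-C2 drops to a single bond. B5 is bonded to three oxygens on the product side, O6 among them. Neither side carries a formal charge. Both reaction energies are taken between the separate, relaxed molecules of the two sides, the reactant side's energy being taken off the product side's; everything here is at B3LYP-D3(BJ)/def2-SVP in the gas phase, the geometries and harmonic frequencies too; in this class two molecules become one. A correction of +4.2 kcal/mol leads from this step's reaction energy of -53.0 kcal/mol in electronic energy to -48.8 kcal/mol with zero-point energy. Zero-point energy is what vibrations hold even at absolute zero; one molecule made from two has more vibrations than the two had together. Over 22,029 computed steps of every class in which two molecules become one (up to 28 non-hydrogen atoms), the corrections have their median at +4.5 kcal/mol; +3.4 kcal/mol to +5.6 kcal/mol holds four in five; without a class to go by, the estimate is the electronic reaction energy plus 4.5 kcal/mol, give or take 1.1 kcal/mol. That margin comes from the classes counted, most of them cycloadditions, and holds less often outside them. The 34 steps counted for this class have their median correction at +3.6 kcal/mol, and four in five of the corrections lie between +3.1 kcal/mol and +4.2 kcal/mol; this step lies at the upper end of that range. The class's rule gives a further step's reaction energy with zero-point energy as its electronic reaction energy plus 3.6 kcal/mol, give or take 0.6 kcal/mol, that range's farthest reach from its median; both margins are on the correction between the two kinds of energy, neither on the level's own error. For this step the coarser estimate is -48.5 kcal/mol, the computed value -48.8 kcal/mol: 0.3 kcal/mol away, inside the coarser rule's margin of 1.1 kcal/mol. The class's rule yields -53.0 kcal/mol plus 3.6 kcal/mol, that is -49.4 kcal/mol, and leaves 0.6 kcal/mol to the computed -48.8 kcal/mol: inside the class's margin of 0.6 kcal/mol; the nearer estimate is the coarser one.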